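How far does the barrier of this step differ from one level of theory to the next?

Start with the ring in which the bonds change, and with the reaction as drawn: `COC(=O)[C:9]1=[CH:8]C[CH:7]=[CH:2]1.C1COC([CH:5]=[O:1])O1>>COC(=O)[C:9]1=[CH:2][C@H:7]2C[C@@H:8]1[C@H:5](C1OCCO1)[O:1]2`. At the saddle point the reacting atoms form a ring of six: C8, C9, C2, C7, O1 and C5. In the diene, C8 is doubly bonded to C9, C7 is doubly bonded to C2, and C9 carries the ester group. In the partner, C5 is doubly bonded to O1 and carries the ring with two oxygens. Now read across to the product. Two bonds form, C8-C5 and C7-O1. C5-O1 drops to a single bond, C8-C9 drops to a single bond, and C2-C7 drops to a single bond, while C9-C2 rises to a double bond. As drawn, from left to right, this step is a hetero-Diels-Alder reaction of a diene with a heterodienophile.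

The saddle point and the minima on both sides were optimised at B3LYP-D3(BJ)/def2-SVP in the gas phase. Every other level named here is a single-point energy on those structures. What does going to each of those levels do to the barrier? How high is the barrier at each one? And what does the reaction energy come to? What follows is electronic energy at B3LYP-D3(BJ)/def2-SVP in the gas phase, with each barrier counted from the separated molecules, wherever nothing else is named. The transition state computed for this step is the exo one.

Take the dispersion term to begin with. In the computed energies, at B3LYP-D3(BJ)/def2-SVP, in electronic energy, the D3(BJ) dispersion term lowers the barrier, counted from the separated molecules, by 8.3 kcal/mol. Now let the basis set alone differ, with the functional kept. On the computed structures, from B3LYP-D3(BJ)/def2-SVP to B3LYP-D3(BJ)/def2-TZVP//B3LYP-D3(BJ)/def2-SVP the barrier, counted from the separated molecules, rises by 5.1 kcal/mol; both barriers are in electronic energy in the gas phase. Next, let functional and basis set both differ. Here, from B3LYP-D3(BJ)/def2-SVP to M06-2X/6-311+G(d,p)//B3LYP-D3(BJ)/def2-SVP the barrier, counted from the separated molecules, rises by 4.9 kcal/mol; both barriers are in electronic energy in the gas phase. Then let the functional alone differ, with the basis set of the geometry's own level kept. In this case, from B3LYP-D3(BJ)/def2-SVP to ωB97X-D/def2-SVP//B3LYP-D3(BJ)/def2-SVP the barrier, counted from the separated molecules, rises by 3.2 kcal/mol; both barriers are in electronic energy in the gas phase.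

Those are the shifts, and the barriers themselves come in the same order. In the calculation, keeping the structures of the saddle point and of the minima on both sides as B3LYP-D3(BJ)/def2-SVP gave them, the barrier in electronic energy above the separated molecules in the gas phase is 10.2 kcal/mol at B3LYP-D3(BJ)/def2-SVP, 18.5 kcal/mol at B3LYP/def2-SVP, 15.3 kcal/mol at B3LYP-D3(BJ)/def2-TZVP, 15.1 kcal/mol at M06-2X/6-311+G(d,p) and 13.4 kcal/mol at ωB97X-D/def2-SVP.

Now the reaction energies, with the levels in that order once more. For the level of the optimised structures, the calculation arrives at a reaction energy of -16.5 kcal/mol in electronic energy between the separate, relaxed molecules of the two sides at B3LYP-D3(BJ)/def2-SVP in the gas phase. Next stands a reaction energy of -8.5 kcal/mol in electronic energy between the separate, relaxed molecules of the two sides at B3LYP/def2-SVP//B3LYP-D3(BJ)/def2-SVP in the gas phase. Then comes a reaction energy of -8.8 kcal/mol in electronic energy between the separate, relaxed molecules of the two sides at B3LYP-D3(BJ)/def2-TZVP//B3LYP-D3(BJ)/def2-SVP in the gas phase. After that the calculation has a reaction energy of -17.7 kcal/mol in electronic energy between the separate, relaxed molecules of the two sides at M06-2X/6-311+G(d,p)//B3LYP-D3(BJ)/def2-SVP in the gas phase. Finally there is a reaction energy of -21.1 kcal/mol in electronic energy between the separate, relaxed molecules of the two sides at ωB97X-D/def2-SVP//B3LYP-D3(BJ)/def2-SVP in the gas phase.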